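`FC(F)(F)c1cccc([C@H:5]([CH:2]=[CH2:6])[S:7][C:3]#[N:8])c1`

How high is the barrier for this thiocyanate rearrangement, and what exactly is that number counted from?

Let us begin with the drawing, before any numbers. C5 carries a hydrogen and three groups: the sulfur S7, a vinyl group made of C2 and C6, and an aromatic ring with a trifluoromethyl group in the meta position. S7 bears the cyano group, made of C3 and N8. So one chain runs from N8 through C3, S7, C5 and C2 to C6.

The reaction as drawn is `FC(F)(F)c1cccc([C@H:5]([CH:2]=[CH2:6])[S:7][C:3]#[N:8])c1>>FC(F)(F)c1cccc(/[CH:5]=[CH:2]/[CH2:6][N:8]=[C:3]=[S:7])c1`.

As drawn, from left to right, this step is a [3,3]-sigmatropic rearrangement of an allylic cyanate or thiocyanate to an isocyanate or isothiocyanate.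

Compare the two sides. N8-C6 forms and S7-C5 breaks. C5-C2 rises to a double bond, C2-C6 drops to a single bond, C3-S7 rises to a double bond, and C3-N8 drops from a triple to a double bond. At the transition state the reacting atoms form a ring of six atoms.

What might one foresee from this? The forecaster reasoned that positive charge at the benzylic C5 would spread into the ring. It judged that the meta trifluoromethyl group would temper this only modestly. The forecaster expected the ring to ease the shift by a moderate amount. For the energy of the whole step, the forecaster argued that the product would gain conjugation between the new double bond and the ring. It also reasoned that an isothiocyanate should be preferred over a thiocyanate, and that both effects would make the step clearly exothermic.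

Now we need a convention: unless something else is named, an energy here is an electronic energy at ωB97M-V/def2-TZVP on geometries from B3LYP-D3(BJ)/def2-SVP in the gas phase and a barrier is counted from the reactant at its lowest located minimum. On that footing, the calculation finds a barrier of 22.7 kcal/mol above the reactant at its lowest located minimum, in electronic energy at ωB97M-V/def2-TZVP//B3LYP-D3(BJ)/def2-SVP in the gas phase. The blind forecast of 22.0 kcal/mol for the barrier in electronic energy above the reactant at its lowest located minimum at ωB97M-V/def2-TZVP//B3LYP-D3(BJ)/def2-SVP in the gas phase was 0.7 kcal/mol too low, which counts as a hit.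

Your second question concerns the start of the count. The minimum at the reactant end of the path is a starting point of its own. Counted from there, the same saddle point has a barrier of 22.6 kcal/mol above the minimum at the reactant end of the path, in electronic energy at ωB97M-V/def2-TZVP//B3LYP-D3(BJ)/def2-SVP in the gas phase.

Next, hold the geometries still and vary the level: the barrier in electronic energy above the reactant at its lowest located minimum in the gas phase, always with the saddle point and the minima on both sides as optimised at B3LYP-D3(BJ)/def2-SVP, comes to 12.5 kcal/mol at B3LYP-D3(BJ)/def2-SVP, 20.4 kcal/mol at M06-2X/6-31G(d), 21.5 kcal/mol at M06-2X/def2-TZVP, 20.5 kcal/mol at ωB97X-D/6-311+G(d,p) and 22.7 kcal/mol at ωB97M-V/def2-TZVP. Each shift can be read against the level of the geometries. To begin, in electronic energy in the gas phase, the change from B3LYP-D3(BJ)/def2-SVP to M06-2X/6-31G(d)//B3LYP-D3(BJ)/def2-SVP raises the barrier, counted from the reactant at its lowest located minimum, by 7.9 kcal/mol. Second, in electronic energy in the gas phase, the change from B3LYP-D3(BJ)/def2-SVP to M06-2X/def2-TZVP//B3LYP-D3(BJ)/def2-SVP raises the barrier, counted from the reactant at its lowest located minimum, by 9.0 kcal/mol. Third, in electronic energy in the gas phase, the change from B3LYP-D3(BJ)/def2-SVP to ωB97X-D/6-311+G(d,p)//B3LYP-D3(BJ)/def2-SVP raises the barrier, counted from the reactant at its lowest located minimum, by 8.0 kcal/mol.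

Last, where does the step lead? The step has a reaction energy that comes to -8.1 kcal/mol between the reactant and the product, each at its lowest located minimum, in electronic energy at ωB97M-V/def2-TZVP//B3LYP-D3(BJ)/def2-SVP in the gas phase. The blind forecast of -13.0 kcal/mol for the reaction energy in electronic energy between the reactant and the product, each at its lowest located minimum at ωB97M-V/def2-TZVP//B3LYP-D3(BJ)/def2-SVP in the gas phase was 4.9 kcal/mol too low. The path shows a reaction energy that comes to -7.4 kcal/mol between the minima at the two ends of the path, in electronic energy at ωB97M-V/def2-TZVP//B3LYP-D3(BJ)/def2-SVP in the gas phase. The same path also shows a reaction energy that comes to -16.4 kcal/mol between the minima at the two ends of the path, in electronic energy at B3LYP-D3(BJ)/def2-SVP in the gas phase.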